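`C=C[N:1]=[N+:4]=[N-:7].FC(F)[C:6]#[CH:3]>>C=C[n:1]1[n:4][n:7][cH:3][c:6]1C(F)F`

`C=CC[N:1]=[N+:4]=[N-:7].FC(F)[C:6]#[CH:3]>>C=CC[n:1]1[n:4][n:7][cH:3][c:6]1C(F)F`

One class holds both reactions shown: taken from left to right as drawn, either one is a 1,3-dipolar cycloaddition of an azide to an alkyne.

One methylene unit is the single change between the vinyl member and the allyl member. In the vinyl member the vinyl group is bonded to N1 directly; in the allyl member the allyl group is bonded to N1 through its methylene carbon, and the carbon-carbon double bond stands one carbon away from N1. Each left-hand side holds two separate molecules: an organic azide with the nitrogen chain N1, N4, N7, and an alkyne whose C3 carries hydrogen and whose C6 carries a difluoromethyl group. Each right-hand side is one molecule, built on a five-membered triazole ring that runs N1, N4, N7, C3, C6. Two bonds are new there, N1-C6 and N7-C3, and they close the ring. None is gone: every labelled atom keeps its old neighbours. The triple bond C6-C3 is a ring bond on the right-hand side, and the formal charges on N4 and N7 are absent from it. On both sides the changed group is on N1, one end of the new bond N1-C6.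

What is compared throughout is the electronic reaction energy at B3LYP-D3(BJ)/def2-SVP; structures are not part of the comparison: reactants and products are the gas-phase ones in both media; either member's reaction energy is a difference between the separate, relaxed molecules of the two sides: right-hand side less left-hand side; reaction energies are ranked with their signs, the more negative being the lower, and not ranked at 1.0 kcal/mol or less apart.

In the gas phase, -75.2 kcal/mol is computed as the reaction energy of the vinyl member, -79.6 kcal/mol as that of the allyl member; the allyl member's reaction energy is the lower of the two, by 4.4 kcal/mol.

Taken in a conductor-like polarizable continuum model of acetonitrile, the reaction energy is -76.1 kcal/mol in the vinyl member's case and -80.9 kcal/mol in the allyl member's; the difference comes to 4.8 kcal/mol, and the lower value belongs to the allyl member.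

Run the allyl member's reaction forwards and the vinyl member's backwards, on paper: the energy of that exchange is the allyl member's reaction energy less the vinyl member's.

Between the gas phase and the conductor-like model of acetonitrile the shifts in reaction energy are -0.9 kcal/mol for the vinyl member, -1.3 kcal/mol for the allyl member; the difference reads -4.4 kcal/mol in the gas phase and -4.8 kcal/mol in the conductor-like model of acetonitrile and so changes by 0.4 kcal/mol.

For this class the count runs over 420 pairs, which draw on 327 reactions: the median shift of a reaction energy is 1.2 kcal/mol in size, the median change of a difference 0.4 kcal/mol; eight in ten differences change by 1.0 kcal/mol or less; of 264 pairs with a lower member in the gas phase, that member is still the lower in the conductor-like model of acetonitrile in 215, the other one in 1, and the call is too close in 48; that count includes this pair.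

If the pair is a new one of this class, no correction is applied: the difference in the gas phase is taken over in the conductor-like model of acetonitrile, and eight times out of ten that misses by 1.0 kcal/mol or less; the ranking is kept in 215 of 264 ranked pairs; single reaction energies are shifted at least twice as much, 1.2 kcal/mol against 0.4 kcal/mol in the median; what is measured is the change of medium, not the error of the continuum model.

For this pair the rule is off by 0.4 kcal/mol, a miss within the 1.0 kcal/mol that covers eight pairs in ten; in the gas phase as in the conductor-like model of acetonitrile, the lower reaction energy belongs to the allyl member.

How often such an estimate holds was counted on some computed cases of the class; for further cases it may hold less often.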